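`[BH3-:8][NH3+:4].COC[C:5](C1CCC1)=[O:9]>>[BH2:8][NH2:4].COC[C@H:5](C1CCC1)[OH:9]`

`[BH3-:8][NH3+:4].COC[C:5](c1ccncc1)=[O:9]>>[BH2:8][NH2:4].COC[C@@H:5](c1ccncc1)[OH:9]`

The pair shown is made of two reactions of a single class: each time, from left to right as drawn, a transfer of two hydrogens from an amine borane to a carbonyl group.

Same in both members: the left-hand side pairs the amine borane with a ketone. In the amine borane, B8 carries a formal minus charge and N4 a formal plus charge, with three hydrogens on each, among them H8 on B8 and H4 on N4. In the ketone, C5 is double-bonded to O9 and carries a methoxymethyl chain. The right-hand side also has two molecules: a neutral one, with two hydrogens each on B8 and N4, and a secondary alcohol, with the former H8 on C5 and the former H4 on O9.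

Note the bond changes once, since they read alike in both members. New on the right-hand side: H4-O9 and H8-C5. Gone from the left-hand side: H4-N4 and B8-H8. C5-O9 drops to a single bond.

The one changed group is the substituent on C5: the cyclobutyl member has a cyclobutyl group there, and the 4-pyridyl member has a 4-pyridyl group. On each side of each reaction, that group is attached directly to C5, an atom whose bonds change, through a ring carbon. The cyclobutyl ring has four carbons. The 4-pyridyl ring has six atoms, one of them nitrogen, opposite the point of attachment.

Reactants and products keep the structures optimised at B3LYP-D3(BJ)/def2-SVP, at whichever level their energy is computed; neither the kind of energy nor the medium changes: each number is an electronic reaction energy in the gas phase; right-hand side less left-hand side, taken between the separate, relaxed molecules of the two sides: that is either member's reaction energy; a difference of 1.0 kcal/mol or less is too close to call; above that, the lower reaction energy is the more negative or less positive one.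

At B3LYP-D3(BJ)/def2-SVP the cyclobutyl member shows a reaction energy of -21.3 kcal/mol, the 4-pyridyl member one of -21.5 kcal/mol; the two differ by 0.2 kcal/mol: too close to call.

The cyclobutyl member's reaction energy at B3LYP-D3(BJ)/def2-TZVP amounts to -20.6 kcal/mol, the 4-pyridyl member's to -22.7 kcal/mol: the 4-pyridyl member is lower in reaction energy by 2.1 kcal/mol.

On paper, the 4-pyridyl member's reaction forwards and the cyclobutyl member's backwards add up to an exchange, whose energy is the 4-pyridyl member's reaction energy less the cyclobutyl member's.

The shifts from B3LYP-D3(BJ)/def2-SVP to B3LYP-D3(BJ)/def2-TZVP are +0.7 kcal/mol (the cyclobutyl member) and -1.2 kcal/mol (the 4-pyridyl member); with its sign, the difference is -0.2 kcal/mol before and -2.1 kcal/mol after the change, 1.9 kcal/mol apart.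

The count for this class covers 271 pairs built from 249 reactions: by size, reaction energies shift by 0.5 kcal/mol in the median and differences change by 0.4 kcal/mol; eight in ten differences change by no more than 1.0 kcal/mol; 198 pairs can be ranked at B3LYP-D3(BJ)/def2-SVP, and at B3LYP-D3(BJ)/def2-TZVP the ranking is unchanged in 187, reversed in none and lost, as too close, in 11; the pairs counted for the class include this pair.

On a further pair from this class, no correction is applied: the difference at B3LYP-D3(BJ)/def2-SVP is taken over at B3LYP-D3(BJ)/def2-TZVP, and eight times out of ten that misses by 1.0 kcal/mol or less; the lower member stays the lower in 187 of 198 pairs that can be ranked; for a single reaction energy the median shift is 0.5 kcal/mol: above a difference's 0.4 kcal/mol, yet under twice that; agreement between the two settings is counted; the accuracy of either level is a separate matter.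

In this pair the difference changes by 1.9 kcal/mol, outside the rule's 1.0 kcal/mol; the call is too close at B3LYP-D3(BJ)/def2-SVP; at B3LYP-D3(BJ)/def2-TZVP the lower reaction energy belongs to the 4-pyridyl member.

How often such an estimate holds was counted on some computed cases of the class; for further cases it may hold less often.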